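Look at `[H]/[N:9]=[N+:3](\[C:6]#N)[CH-:7]C>>[H]/[N:9]=[N:3]/[CH:7](C)[C:6]#N` and start with what sits at the reacting atoms: N3 carries the cyano group through C6 and a double bond to N9, which bears a hydrogen, while its neighbour C7 bears a methyl group and a hydrogen. This step is classed by the bonds that change in it: a carbon-carbon bond forms and a carbon-nitrogen bond breaks; the other members are steps that start from one molecule, taken from a public data set and computed anew, that share this pattern. Membership goes by the changing bonds and by which of them share an atom, not by what else the molecule bears; the largest member has 10 non-hydrogen atoms.

What kind of molecule do you have on the left? It is an open chain with two formal charges on neighbouring atoms: plus on N3, minus on C7. Now, which bonds must change? Compare the two sides and you will see that the cyano group has changed its seat. N3-C6 breaks, and C7-C6 forms, so the cyano carbon passes from N3 to the atom next door. The nitrogen at the far end of the cyano group stays on C6 throughout. What does the saddle point look like? There, three of the four labelled atoms form a ring, and the other labelled atom lies outside it. And what is new in the product, `[H]/[N:9]=[N:3]/[CH:7](C)[C:6]#N`? C7 now bears the cyano group, the methyl group, a hydrogen and N3, and the formal charges are gone, leaving N3 with two neighbours, N9 and C7.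

Electronic energies in the gas phase, barriers from the minimum at the reactant end of the path; both levels on geometries from B3LYP-D3(BJ)/def2-SVP. The barrier of this step: 34.3 kcal/mol at B3LYP/def2-SVP; 34.5 kcal/mol at B3LYP-D3(BJ)/def2-SVP; the move, +0.2 kcal/mol. That move has a median of +0.3 kcal/mol in its class (155 steps computed alike) and runs from -0.3 kcal/mol to +0.8 kcal/mol in eight of ten: this step lies inside that span. In the median the class hardly moves, by +0.3 kcal/mol: what matters is the allowance; what carries over to a next step computed alike is the barrier at B3LYP/def2-SVP plus the class's median, with an allowance of 0.6 kcal/mol, as an estimate of the barrier at B3LYP-D3(BJ)/def2-SVP: in the class itself that held for eight of ten or more of the steps. This step's own barriers, 34.3 kcal/mol at B3LYP/def2-SVP and 34.5 kcal/mol at B3LYP-D3(BJ)/def2-SVP, differ by 0.2 kcal/mol; the sum with the median, 34.6 kcal/mol, is 0.1 kcal/mol off, within the allowance. This step is itself among the 155 steps counted.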